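Groups at the reacting atoms, read straight off the drawing: `CC/[CH:6]=[N+:4](/C)[O-:7].CC(=O)[C:8]#[CH:3]>>CC[C@H:6]1[N:4](C)[O:7][C:8](C(C)=O)=[CH:3]1`. As drawn, from left to right, this step is a 1,3-dipolar cycloaddition of a nitrone to an alkyne.

The nitrone is `CC/[CH:6]=[N+:4](/C)[O-:7]`. Its carbon, C6, carries an ethyl group and one hydrogen, and it is doubly bonded to N4. N4 carries a methyl group and O7, and the formal charges sit on this pair: plus on N4, minus on O7. The three reacting atoms of this molecule make a chain, C6, N4, O7, with the ethyl group at the carbon end and nothing further on the oxygen end.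

The alkyne is `CC(=O)[C:8]#[CH:3]`. Its triple bond joins C3 and C8. C3 is the terminal carbon and carries one hydrogen. C8 is the internal carbon and carries the acetyl group, so the carbonyl carbon of that group stands right next to a reacting atom.

Now the bonds. Two bonds form: C6-C3 joins the ethyl-bearing carbon of the nitrone to the hydrogen-bearing end of the alkyne, and O7-C8 joins the nitrone oxygen to the acetyl-bearing alkyne carbon. In the same step, C6-N4 drops to a single bond and C3-C8 drops to a double bond.

The product is `CC[C@H:6]1[N:4](C)[O:7][C:8](C(C)=O)=[CH:3]1`, and what is new in it is a five-membered ring of C6, N4, O7, C8 and C3. C6 is now a stereocentre bearing the ethyl group and its hydrogen, C8 bears O7 and the acetyl group, and neither N4 nor O7 carries a formal charge.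

Gas phase, electronic energies, barriers from the separated molecules; the geometries come from B3LYP-D3(BJ)/def2-SVP. Between B3LYP-D3(BJ)/def2-SVP and B3LYP-D3(BJ)/def2-TZVP this step's barrier moves by +4.8 kcal/mol: from 2.9 kcal/mol to 7.7 kcal/mol. Over 194 steps of the class, computed alike, that change has a median of +4.6 kcal/mol; its middle eight tenths run from +3.8 kcal/mol to +5.4 kcal/mol: this step lies inside that span. Add the class's median to a barrier at B3LYP-D3(BJ)/def2-SVP: in eight of ten or more of these steps the sum lay within 0.8 kcal/mol of the barrier at B3LYP-D3(BJ)/def2-TZVP; on a next step of the class allow for as much. On this step itself 2.9 kcal/mol with the median added gives 7.5 kcal/mol, 0.2 kcal/mol from the 7.7 kcal/mol at B3LYP-D3(BJ)/def2-TZVP: within that allowance.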